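Look at the reaction as drawn, `C/[N+:2]([CH2-:8])=[CH:9]\C#N.CO[C:5](C)=[CH2:4]>>CO[C@:5]1(C)[C@@H:9](C#N)[N:2](C)[CH2:8][CH2:4]1`, and start with what sits on the reacting atoms.

As drawn, from left to right, this step is a 1,3-dipolar cycloaddition of an azomethine ylide to an alkene.

What does the ylide carry? Its middle atom, the nitrogen N2, bears a positive formal charge and a methyl group. On one side of N2 you see C8, a methylene end with the negative formal charge. On the other side stands C9, double-bonded to N2 and holding one hydrogen and the cyano group. And the alkene? C5 bears a methoxy group and a methyl group, while C4 is a methylene end with hydrogens alone. Which bonds change? Two bonds form: C9-C5 joins the cyano-bearing carbon to the methoxy-bearing carbon, and C8-C4 joins the two methylene ends. C5-C4 and N2-C9 each drop to a single bond. What do you get? A five-membered ring of N2, C8, C4, C5 and C9, and the product carries no formal charge. C5 and C9 are stereocentres in the product as drawn.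

Every barrier here is an electronic energy at B3LYP-D3(BJ)/def2-SVP; barriers are heights above the separated molecules; a solvent model enters by single points alone, on the geometries optimised in the gas phase.

This step's barrier is 2.8 kcal/mol in the gas phase and 4.1 kcal/mol in a conductor-like polarizable continuum model of toluene; that makes a shift of +1.3 kcal/mol.

With 112 steps of this class counted, this change of medium moves the barrier by +1.3 kcal/mol in the median; +1.0 kcal/mol to +1.9 kcal/mol covers eight of ten steps; this step belongs to those counted and lies within that span.

If a further step of this class is in question, add 1.3 kcal/mol to its barrier in the gas phase to estimate the one in the conductor-like model of toluene, the margin being 0.6 kcal/mol, the span's greatest distance from the median; what the margin covers is the shift's spread among the counted steps, not a model's error.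

For the step at hand, 2.8 kcal/mol plus 1.3 kcal/mol gives 4.1 kcal/mol, the very value computed in the conductor-like model of toluene, to the tenth; had nothing been added, 1.3 kcal/mol would lie between the two.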